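In `C1CC[C:2]2(C1)[O:4][O:7][O:9][CH2:5]2>>[O:9]=[CH2:5].C1CC[C:2](=[O+:4][O-:7])C1`, two bonds have to break, C2-C5 and O7-O9; C2-O4 rises to a double bond, and O9-C5 rises to a double bond. The step drawn here, read from left to right, is a cycloreversion of a primary ozonide to a carbonyl oxide and a carbonyl compound. The reactant is a spiro compound: C2 belongs to a cyclopentane ring and also to a five-membered ring of C2, O4, O7, O9 and C5, in which the three oxygen atoms form an unbroken chain. Beyond its two ring oxygen-side and methylene partners, C2 bears no hydrogen, and C5 is a methylene carbon with two hydrogens. Two molecules result. One is formaldehyde, with C5 as its carbon and O9 as its oxygen. The other is a carbonyl oxide on the cyclopentane ring, where O4 carries a formal positive charge and the terminal O7 a formal negative charge. Barriers from the reactant at its lowest located minimum, in electronic energy, in the gas phase, on geometries optimised at B3LYP-D3(BJ)/def2-SVP. From M06-2X/def2-TZVP to ωB97M-V/def2-TZVP this step's barrier goes from 24.7 kcal/mol to 23.5 kcal/mol: by -1.2 kcal/mol. In its class the 31 steps computed alike have a median move of -1.4 kcal/mol; eight of ten moves range from -1.8 kcal/mol to -1.3 kcal/mol: this step lies over the upper end of that span. What carries over to a next step computed alike is the barrier at M06-2X/def2-TZVP plus the class's median, with an allowance of 0.4 kcal/mol, as an estimate of the barrier at ωB97M-V/def2-TZVP: the sum lay that near in eight of ten or more of the steps counted. The bare distance between this step's two barriers is 1.2 kcal/mol; with the median added the sum reads 23.3 kcal/mol and misses by 0.2 kcal/mol: within the allowance; the allowance is the greater distance from the median to an end of the span, so a step past the end nearer the median may still lie within it. This step is itself among the 31 steps counted. ωB97M-V/def2-TZVP puts the barriers of this class too high, and here B3LYP-D3(BJ)/def2-SVP happens to be the better guide: in the gas phase it gives this step an electronic barrier of 13.9 kcal/mol above the reactant at its lowest located minimum.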